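Two bonds have to be made in `CC(=O)[C:1]#[N+:8][O-:3].C[C:5](c1ncco1)=[S:7]>>CC(=O)[C:1]1=[N:8][O:3][C@:5](C)(c2ncco2)[S:7]1`: C1-S7 and O3-C5. Of the bonds already drawn, C1-N8 drops to a double bond and S7-C5 drops to a single bond, and C1, N8, O3, C5 and S7 end up in one ring of five atoms. As drawn, from left to right, this step is a 1,3-dipolar cycloaddition of a nitrile oxide to a thiocarbonyl group. Partner A is `CC(=O)[C:1]#[N+:8][O-:3]`, which bears C1, O3 and N8, and partner B is `C[C:5](=[S:7])c1ncco1`, which bears C5 and S7. An acetyl group sits on C1. C5 carries a methyl group and a five-membered ring holding one nitrogen and one oxygen, joined through the carbon between those two atoms.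

The drawings leave the timing open. Does one new bond run ahead of the other, and how far along is each at the saddle point? Which partner gives electrons, and what does it cost to bend each into shape? A sceptic asks for lengths before anything else. The saddle point shows 2.34 Å for C1-S7 and 2.53 Å for O3-C5 at the transition state. Those distances need a yardstick, and the product supplies one, with C1-S7 measuring 1.78 Å at the product end of the path and O3-C5 measuring 1.46 Å.

Lengths alone leave the degree of change open, and a second measure is needed. Bond orders are Wiberg bond orders in the IAO basis and charges are IAO charges, at B3LYP-D3(BJ)/def2-SVP. The bond order of O3-C5 at the transition state, 0.14, is smaller than that of C1-S7, 0.34. The bonds already present show a C1-N8 bond order of 2.05 at the transition state, an S7-C5 bond order of 1.54 and an N8-O3 bond order of 1.45. Put as progress, C1-S7 stands at 33% of its change in bond order, and O3-C5 stands at 16% of its change in bond order. What of the sequence along the path? Along the path C1-S7 changes before O3-C5, and along the path the bonds change in one stage. Where does the saddle point lie between the two ends? This is an early transition state.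

Which partner gives electrons? The orbitals are one witness: the gap from the HOMO of partner B to the LUMO of partner A at B3LYP-D3(BJ)/def2-SVP, 3.7 eV, is smaller than the gap from the HOMO of partner A to the LUMO of partner B at B3LYP-D3(BJ)/def2-SVP, 4.9 eV. The charge itself is the other: partner B has given up 0.04 e of charge at the transition state, and partner A has taken up 0.04 e of charge at the transition state.

What does the bending cost? Energies enter here. Unless something else is named, an energy here is an electronic energy at ωB97M-V/def2-TZVP on geometries from B3LYP-D3(BJ)/def2-SVP in the gas phase, and a barrier is counted from the separated molecules. The electronic distortion energy of partner B at B3LYP-D3(BJ)/def2-SVP in the gas phase, 3.6 kcal/mol, is smaller than that of partner A, 13.9 kcal/mol. The partners, once bent, meet with an electronic interaction energy of -18.4 kcal/mol between the two distorted partners at the transition state at B3LYP-D3(BJ)/def2-SVP in the gas phase.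

How high is the barrier, and how much does the answer depend on the functional? With the saddle point and the minima on both sides kept as optimised at B3LYP-D3(BJ)/def2-SVP, the barrier in electronic energy above the separated molecules in the gas phase comes to 2.4 kcal/mol at B3LYP-D3(BJ)/def2-TZVP, 6.8 kcal/mol at M06-2X/def2-TZVP, 5.6 kcal/mol at ωB97X-D/6-311+G(d,p) and 4.4 kcal/mol at ωB97M-V/def2-TZVP. Where does the step end? It ends with a reaction energy of -47.5 kcal/mol in electronic energy between the separate, relaxed molecules of the two sides at ωB97M-V/def2-TZVP//B3LYP-D3(BJ)/def2-SVP in the gas phase.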